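`CO[C@H:7]1[C:3](=O)[CH:8]=[C:1]1c1cccc([N+](=O)[O-])c1`

The bonds to make and break among C1, C3, C7 and C8 can be read from the reaction as drawn: `CO[C@H:7]1[C:3](=O)[CH:8]=[C:1]1c1cccc([N+](=O)[O-])c1>>CO/[CH:7]=[C:1](\c1cccc([N+](=O)[O-])c1)[CH:8]=[C:3]=O`. As drawn, from left to right, this step is an electrocyclic ring opening of a cyclobutenone to a vinylketene.

On the left stands a four-membered ring built from C1, C3, C7 and C8. C3 is the ketone carbon of this ring, double-bonded to its oxygen and singly bonded to C7 and C8. C8 carries one hydrogen and is double-bonded to C1. C1 carries a meta-nitrophenyl group and has a single bond to C7. C7 is the one stereocentre of the molecule, and it bears a methoxy group and a hydrogen.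

On the right, the four-membered ring is gone and the same carbons form an open chain running C7, C1, C8, C3, with the oxygen at its end. C3-C7 breaks, and no bond appears between atoms that were unbonded on the left. C3-C8 rises to a double bond, which leaves C3 as the central carbon of the ketene unit, with a double bond on each side and no hydrogen. C8-C1 drops to a single bond. C1-C7 rises to a double bond, and C7 is no longer a stereocentre. The drawing fixes the geometry of that alkene: the methoxy group on C7 and the meta-nitrophenyl group on C1 stand cis, and C8 stands trans to the methoxy group.

A reaction energy is the difference between the reactant and the product, each at its lowest located minimum; electronic energies in the gas phase are used throughout; only the level of the energy changes: the geometries are those of B3LYP-D3(BJ)/def2-SVP. This step's reaction energy is -2.7 kcal/mol at B3LYP-D3(BJ)/def2-SVP and -0.1 kcal/mol at ωB97M-V/def2-TZVP; the shift is +2.6 kcal/mol. In this class, with 919 steps counted, the median shift is +2.6 kcal/mol, with eight of ten between +1.2 kcal/mol and +4.1 kcal/mol; this step is among those counted and lies inside that span. For a further step of this class, add 2.6 kcal/mol to its reaction energy at B3LYP-D3(BJ)/def2-SVP to estimate the one at ωB97M-V/def2-TZVP, with a margin of 1.5 kcal/mol, that span's farthest reach from its median; the margin tells how well the one level can stand in for the other in this class, not how accurate either is. On this step -2.7 kcal/mol plus 2.6 kcal/mol gives -0.1 kcal/mol, which is the value computed at ωB97M-V/def2-TZVP to the tenth.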